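`CC[C:7]#[N+:4][O-:9].Cl[CH:2]=[CH2:1]`

Look at the left side of the reaction and ask what sits on the atoms that are going to react. C7 carries an ethyl group and is tied to N4, and N4 carries O9, with a formal plus on N4 and a formal minus on O9. In the other molecule, C2 carries the chlorine and C1 is a methylene end. Here is the reaction as drawn: `CC[C:7]#[N+:4][O-:9].Cl[CH:2]=[CH2:1]>>CC[C:7]1=[N:4][O:9][C@H:2](Cl)[CH2:1]1`. The step drawn here, read from left to right, is a 1,3-dipolar cycloaddition of a nitrile oxide to an alkene.

Which bonds have to change? C7-C1 forms and O9-C2 forms, and these are the two new bonds. C1-C2 drops to a single bond. C7-N4 is drawn triple on the left and double on the right. The saddle point and the minima on both sides were optimised with B3LYP-D3(BJ)/def2-SVP, and at that saddle point the reacting atoms form a ring of five atoms. Every other level you meet here is a single point on those structures. So what is open? How high is the barrier, and how far does its number differ from level to level?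

Now for the convention: unless something else is named, an energy here is an electronic energy at B3LYP-D3(BJ)/def2-SVP in the gas phase and a barrier is counted from the separated molecules.

Begin with a change of basis set alone: with B3LYP-D3(BJ)/def2-SVP as the reference, B3LYP-D3(BJ)/6-31G(d)//B3LYP-D3(BJ)/def2-SVP gives a barrier, counted from the separated molecules, that is 1.4 kcal/mol lower, in electronic energy in the gas phase. Now take another functional and another basis set: with B3LYP-D3(BJ)/def2-SVP as the reference, PBE0-D3(BJ)/def2-TZVP//B3LYP-D3(BJ)/def2-SVP gives a barrier, counted from the separated molecules, that is 1.6 kcal/mol higher, in electronic energy in the gas phase. Next in line is a third functional: with B3LYP-D3(BJ)/def2-SVP as the reference, ωB97M-V/def2-TZVP//B3LYP-D3(BJ)/def2-SVP gives a barrier, counted from the separated molecules, that is 4.5 kcal/mol higher, in electronic energy in the gas phase. Then, with the basis set of the geometry back in place, with B3LYP-D3(BJ)/def2-SVP as the reference, ωB97X-D/def2-SVP//B3LYP-D3(BJ)/def2-SVP gives a barrier, counted from the separated molecules, that is 3.9 kcal/mol higher, in electronic energy in the gas phase.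

And the barriers themselves? Keeping the structures of the saddle point and of the minima on both sides as B3LYP-D3(BJ)/def2-SVP gave them, the barrier in electronic energy above the separated molecules in the gas phase is 9.7 kcal/mol at B3LYP-D3(BJ)/def2-SVP, 8.3 kcal/mol at B3LYP-D3(BJ)/6-31G(d), 11.3 kcal/mol at PBE0-D3(BJ)/def2-TZVP, 14.2 kcal/mol at ωB97M-V/def2-TZVP and 13.6 kcal/mol at ωB97X-D/def2-SVP.

What about the two ends of the step, taken in the same order of levels? The calculation gives a -46.5 kcal/mol reaction energy between the separate, relaxed molecules of the two sides, in electronic energy at B3LYP-D3(BJ)/def2-SVP in the gas phase. With the change of basis set alone comes a -50.6 kcal/mol reaction energy between the separate, relaxed molecules of the two sides, in electronic energy at B3LYP-D3(BJ)/6-31G(d)//B3LYP-D3(BJ)/def2-SVP in the gas phase. Next stands a -50.5 kcal/mol reaction energy between the separate, relaxed molecules of the two sides, in electronic energy at PBE0-D3(BJ)/def2-TZVP//B3LYP-D3(BJ)/def2-SVP in the gas phase. Then comes a -52.6 kcal/mol reaction energy between the separate, relaxed molecules of the two sides, in electronic energy at ωB97M-V/def2-TZVP//B3LYP-D3(BJ)/def2-SVP in the gas phase. The fifth level has a -51.9 kcal/mol reaction energy between the separate, relaxed molecules of the two sides, in electronic energy at ωB97X-D/def2-SVP//B3LYP-D3(BJ)/def2-SVP in the gas phase.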